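How high is the barrier to the step we have on the board? Let us write it down: `[CH2:1]=[C:3]1C(=O)N(N([C@@H]1CCCC)C)c1ccccc1.C[CH:9]C>>N1(C(=O)[C:3]([C@H](N1C)CCCC)[CH2:1][CH:9](C)C)c1ccccc1`

As drawn, the step is an addition of a carbon radical to the methylene carbon of an alkene that bears a carbonyl group.

We begin with what the drawing gives us. The substrate has a five-membered ring holding two adjacent nitrogens, one bearing a phenyl group and the other a methyl group. C1 carries two hydrogens and is doubly bonded to the ring carbon C3. C3 is bonded to the carbonyl carbon on one side and, on the other, to the ring carbon with the butyl chain. C9 is the central carbon of the isopropyl radical, with its two methyl groups and the unpaired electron. Which bonds have to change? C1-C9 forms, and C1-C3 falls to a single bond. In the product, the unpaired electron stands on C3.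

How long is the forming bond at the transition state, and how long is C1-C3 there? The computed saddle point has C1-C9 measuring 2.35 Å in the transition state, with a C1-C3 length of 1.35 Å in the transition structure. We set two other pictures beside it. On the reactant side we write down C1-C3 measuring 1.32 Å at the path's start. On the product side we have C1-C9 at 1.55 Å at the end of the path, alongside C1-C3 measuring 1.48 Å at the product end.

Now we can turn to the energies. The coordinates and energies rest on OrbMol v2 (a neural network potential). For our purposes here, gas-phase electronic energy is meant, counted from the complex of both partners. Back to our opening question: for this step the computation shows a barrier that comes to 5.9 kcal/mol. And where does the step finish? The calculation puts it at a reaction energy of -26.9 kcal/mol between the minima at either end. One conformer and arrangement of the partners was followed, and a lower one is not ruled out. The potential approximates ωB97M-V/def2-TZVPD.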